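What bonds change in the reaction `BrC=[C:4]=[O:8].C[C:2](F)=[C:3]=O>>C[C@@:2]1(F)/[C:4](=C/Br)[O:8][C:3]1=O`, and how high is the barrier of this step?

Two bonds have to be made: C2-C4 forms and C3-O8 forms. No bond breaks outright: C2-C3 drops to a single bond and C4-O8 drops to a single bond.

The structures show where these changes fall. The bromine-bearing ketene is `[O:8]=[C:4]=CBr`. Its central carbon is C4, doubly bonded to O8 on one side and on the other to a carbon that carries bromine and hydrogen. The fluorine-bearing ketene is `C[C:2](F)=[C:3]=O`. Its central carbon is C3, doubly bonded to its own oxygen and to C2, and C2 carries a methyl group and fluorine.

The two ketenes use different double bonds. The fluorine-bearing ketene uses the carbon-carbon double bond between C2 and C3, and its carbon-oxygen double bond stays. The bromine-bearing ketene uses the carbon-oxygen double bond between C4 and O8, and its carbon-carbon double bond stays.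

Walking round the product `C[C@:2]1(F)[C:3](=O)[O:8]/[C:4]1=C\Br` gives the ring. C2 stays joined to C3, C3 is joined to O8 by one new bond, O8 stays joined to C4, and C4 is joined to C2 by the other new bond. This is a four-membered ring of three carbons and one oxygen. C3 ends as the carbonyl carbon of a lactone, with O8 as the ring oxygen. C4 ends with a double bond to the bromine-bearing carbon outside the ring. C2 ends as a stereocentre bearing methyl, fluorine, C3 and C4.

Each number in a solvent rests on single points at the gas-phase geometries, in electronic energy at B3LYP-D3(BJ)/def2-SVP, and is set against the gas phase; the barrier is counted from the complex of the two partners; up to 0.5 kcal/mol counts as about the same.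

The calculation finds a barrier of 11.8 kcal/mol in the gas phase for this step.

Acetonitrile lowers the barrier by 6.4 kcal/mol in the conductor-like model and lowers it by 6.2 kcal/mol in SMD.

Toluene lowers the barrier by 3.3 kcal/mol in the conductor-like model and lowers it by 2.7 kcal/mol in SMD.

Of the two solvents in the conductor-like model, acetonitrile gives the lower barrier, by 3.1 kcal/mol.

By charge is meant the IAO charge.

The labelled atoms are C2 and C3 of the fluorine-bearing ketene and C4 and O8 of the bromine-bearing ketene: at them C2-C4 and C3-O8 form, and C2-C3 and C4-O8 each drop to a single bond.

The labelled atoms bear 0.29 e more charge, whatever its sign, at the transition state than at the reactant end of the path.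

Of every 100 steps computed alike whose labelled atoms bear over 0.10 e more charge, signs aside, at the transition state, acetonitrile in the conductor-like model lowers the barrier in 64, leaves it about the same in 20 and raises it in 16: this step is one of the 64 with the lower barrier; in SMD acetonitrile lowers this step's barrier.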